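Read from the left of `C/[N:5]=[CH:3]/C(O)O.C[CH:4]=O>>C[N:5]([C:4](C)=O)[CH2:3]C(O)O`, N5 of the imine carries a methyl group, and C3, its partner in the double bond, carries one hydrogen and a carbon with two hydroxyl groups; C4, the carbonyl carbon of acetaldehyde, carries a methyl group and the hydrogen H4. In this step, as in every member of its class, a carbon-hydrogen bond forms, a carbon-nitrogen bond forms, a carbon-hydrogen bond breaks and a carbon-nitrogen double bond becomes a single bond; the members are steps that start from two molecules, all from a public data set and recomputed here. In the steps of one class the same bonds change and the same ones share an atom; the members have at most 9 non-hydrogen atoms. The aldehyde supplies both a hydrogen and a carbon to the imine. C4-H4 breaks, and H4 passes to the imine carbon as C3-H4 forms. N5-C4 forms, joining the aldehyde carbon to the imine nitrogen, and C3-N5 drops to a single bond. At the saddle point the reacting atoms C3, H4, C4 and N5 form a ring of four atoms, with H4 between C3 and C4 and with N5 between C4 and C3. The new bonds make the product a tertiary amide: C4 is now a carbonyl carbon bound to nitrogen, and N5 bears three carbons, namely its methyl group, C4 and C3. C3 is now a methylene carbon, holding the former H4 beside the hydrogen it already carried. Both barriers are electronic energies in the gas phase, counted from the separated molecules, on geometries from B3LYP-D3(BJ)/def2-SVP. 50.8 kcal/mol at M06-2X/def2-TZVP, 50.9 kcal/mol at ωB97M-V/def2-TZVP: this step's barrier moves by +0.1 kcal/mol between the two. Over 32 steps of the class, computed alike, that change has a median of +0.1 kcal/mol; its middle eight tenths run from -1.1 kcal/mol to +0.7 kcal/mol: this step lies inside that span. A small median move, +0.1 kcal/mol: the allowance is what to mind; for a next step computed alike expect the barrier at ωB97M-V/def2-TZVP within 1.2 kcal/mol of its barrier at M06-2X/def2-TZVP plus the class's median: the sum lay that near in eight of ten or more of the steps counted. On this step itself the barrier at M06-2X/def2-TZVP lies 0.1 kcal/mol from the one at ωB97M-V/def2-TZVP; the median added brings it to 50.9 kcal/mol, 0.0 kcal/mol away: within the allowance. The 32 steps counted include this step.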